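`COC[n:9]1[n:3][n:5][c:2](C(=O)OC)[n:7]1`

Groups on the reacting atoms: N9 carries a methoxymethyl group, C2 carries a methyl ester group, and N7 stands between them in the ring. The whole step as drawn: `COC[n:9]1[n:3][n:5][c:2](C(=O)OC)[n:7]1>>COC[N-:9][N+:7]#[C:2]C(=O)OC.[N:3]#[N:5]`. As drawn, from left to right, this step is a loss of dinitrogen from a 2-substituted tetrazole to a nitrile imine.

Left side, one molecule: `COC[n:9]1[n:3][n:5][c:2](C(=O)OC)[n:7]1`, a five-membered ring of four nitrogens and one carbon, running N9, N3, N5, C2, N7 and back to N9. It is drawn with no formal charges. Right side, two molecules: the open chain `COC[N-:9][N+:7]#[C:2]C(=O)OC` and dinitrogen, `[N:3]#[N:5]`. The product side has no new pair of bonded partners, since the drawing marks no bond as forming. Two ring bonds are gone, C2-N5 and N9-N3. Those two breaks cut N3 and N5 out of the ring as one unit, and in the dinitrogen molecule N3-N5 is a triple bond. In the chain, C2-N7 is drawn as a triple bond. N7 carries a positive formal charge there and N9 a negative one. The neighbours of C2 in the chain are N7 and the ester carbon. The neighbours of N9 are N7 and the methylene carbon of the methoxymethyl group.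

The two levels differ in how the energy is computed, not in the structures: the geometries are those of B3LYP-D3(BJ)/def2-SVP; the comparison is of electronic energies in the gas phase; a reaction energy is the difference between the separate, relaxed molecules of the two sides. At M06-2X/def2-TZVP this step's reaction energy is 19.0 kcal/mol; at ωB97M-V/def2-TZVP it is 22.6 kcal/mol; the shift is +3.6 kcal/mol. Among the 274 steps counted for this class, the median shift is +3.6 kcal/mol and eight of ten fall between +3.0 kcal/mol and +5.4 kcal/mol; this step, one of those counted, lies inside that span. Given a further step of the class, its reaction energy at M06-2X/def2-TZVP plus 3.6 kcal/mol stands for the one at ωB97M-V/def2-TZVP, allowing 1.8 kcal/mol, that span's farthest reach from its median; the margin tells how well the one level can stand in for the other in this class, not how accurate either is. Worked on this step, 19.0 kcal/mol plus 3.6 kcal/mol makes 22.6 kcal/mol: the value at ωB97M-V/def2-TZVP, to the tenth.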